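`CC[C@:7]1(c2ccccn2)[CH2:3][C:8](=O)[O:4]1`

Let us put two bonds on the board, C3-C7 and O4-C8, together with the step they belong to: `CC[C@:7]1(c2ccccn2)[CH2:3][C:8](=O)[O:4]1>>CC[C:7](c1ccccn1)=[O:4].O=[C:8]=[CH2:3]`. Both of these bonds break. In the same step, C3-C8 rises to a double bond and C7-O4 rises to a double bond. On the left we read a four-membered ring of C7, C3, C8 and O4. C7 carries an ethyl group and a pyridine ring, joined through the carbon next to its nitrogen, and C8 carries the carbonyl oxygen outside the ring. On the right stand two molecules, the ketone `CCC(=O)c1ccccn1` and ketene, `C=C=O`. As drawn, from left to right, this step is a [2+2] cycloreversion of a beta-lactone to a ketene and a carbonyl compound.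

The saddle point and the minima on both sides are optimised at B3LYP-D3(BJ)/def2-SVP, and every other level here is a single point on those structures. So we have two questions for the board. How high is the saddle point above the beta-lactone at each level? And how far does each single point lie from the geometry's own level? The level is B3LYP-D3(BJ)/def2-SVP in the gas phase and the energies are given in electronic energy, unless something else is named; a barrier is counted from the reactant at its lowest located minimum.

We begin with the level that found the structures. The climb from the beta-lactone comes out as a 48.3 kcal/mol barrier in electronic energy above the reactant at its lowest located minimum at B3LYP-D3(BJ)/def2-SVP in the gas phase. Now we take the others in turn. The first of them gives the step a 48.2 kcal/mol barrier in electronic energy above the reactant at its lowest located minimum at B3LYP-D3(BJ)/6-31G(d)//B3LYP-D3(BJ)/def2-SVP in the gas phase. The next single point gives a 46.0 kcal/mol barrier in electronic energy above the reactant at its lowest located minimum at B3LYP-D3(BJ)/def2-TZVP//B3LYP-D3(BJ)/def2-SVP in the gas phase. Two remain. One of these yields a 54.7 kcal/mol barrier in electronic energy above the reactant at its lowest located minimum at M06-2X/6-311+G(d,p)//B3LYP-D3(BJ)/def2-SVP in the gas phase. The other yields a 54.1 kcal/mol barrier in electronic energy above the reactant at its lowest located minimum at M06-2X/def2-TZVP//B3LYP-D3(BJ)/def2-SVP in the gas phase.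

Now the right side of the equation, the ketone and ketene apart from each other. We keep the same order of levels. The geometry's own level has a reaction energy of 26.9 kcal/mol in electronic energy between the separate, relaxed molecules of the two sides at B3LYP-D3(BJ)/def2-SVP in the gas phase. The next two levels show a reaction energy of 28.3 kcal/mol in electronic energy between the separate, relaxed molecules of the two sides at B3LYP-D3(BJ)/6-31G(d)//B3LYP-D3(BJ)/def2-SVP in the gas phase and a reaction energy of 21.6 kcal/mol in electronic energy between the separate, relaxed molecules of the two sides at B3LYP-D3(BJ)/def2-TZVP//B3LYP-D3(BJ)/def2-SVP in the gas phase. The last two show a reaction energy of 27.3 kcal/mol in electronic energy between the separate, relaxed molecules of the two sides at M06-2X/6-311+G(d,p)//B3LYP-D3(BJ)/def2-SVP in the gas phase and a reaction energy of 26.5 kcal/mol in electronic energy between the separate, relaxed molecules of the two sides at M06-2X/def2-TZVP//B3LYP-D3(BJ)/def2-SVP in the gas phase.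

Back to the saddle point, and to our second question. For the first of them, in electronic energy in the gas phase, the change from B3LYP-D3(BJ)/def2-SVP to B3LYP-D3(BJ)/6-31G(d)//B3LYP-D3(BJ)/def2-SVP moves the barrier, counted from the reactant at its lowest located minimum, by 0.1 kcal/mol, which counts as about the same. For the second, in electronic energy in the gas phase, the change from B3LYP-D3(BJ)/def2-SVP to B3LYP-D3(BJ)/def2-TZVP//B3LYP-D3(BJ)/def2-SVP lowers the barrier, counted from the reactant at its lowest located minimum, by 2.4 kcal/mol. The third is next, and in electronic energy in the gas phase, the change from B3LYP-D3(BJ)/def2-SVP to M06-2X/6-311+G(d,p)//B3LYP-D3(BJ)/def2-SVP raises the barrier, counted from the reactant at its lowest located minimum, by 6.4 kcal/mol. For the fourth, in electronic energy in the gas phase, the change from B3LYP-D3(BJ)/def2-SVP to M06-2X/def2-TZVP//B3LYP-D3(BJ)/def2-SVP raises the barrier, counted from the reactant at its lowest located minimum, by 5.8 kcal/mol.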